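`ClC=[C:9]=[O:3].O=[C:7]=[CH:6]F`

Bonds to sort out: C6-C9 and C7-O3 have to be made in `ClC=[C:9]=[O:3].O=[C:7]=[CH:6]F>>O=[C:7]1[O:3]/[C:9](=C/Cl)[C@H:6]1F`.

As drawn, from left to right, this step is a [2+2] cycloaddition of two ketenes to a 4-alkylidene beta-lactone (the diketene type).

The left side holds two ketenes. In the chloroketene `[O:3]=[C:9]=CCl`, C9 is the central carbon, double-bonded to O3, and the chlorine sits on the carbon at the other end of the chain. In the fluoroketene `O=[C:7]=[CH:6]F`, C7 is the central carbon and C6 is the end carbon, carrying the fluorine and one hydrogen. The right side holds one molecule, `O=[C:7]1[O:3]/[C:9](=C/Cl)[C@H:6]1F`, with a four-membered ring. C6-C9 is a new bond, joining the end carbon of the fluoroketene to the central carbon of the chloroketene. C7-O3 is the other new bond, and it makes O3 the ester oxygen of the lactone. Nothing is drawn as breaking outright: C6-C7 drops to a single bond, and C9-O3 drops to a single bond. On the product side, C9 has a double bond outside the ring to the chlorine-bearing carbon, with its geometry fixed in the drawing. C6 keeps the fluorine and is drawn as a stereocentre.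

Both reaction energies are differences between the separate, relaxed molecules of the two sides, product side less reactant side; in this class two molecules become one; everything here is at B3LYP-D3(BJ)/def2-SVP in the gas phase, the geometries and harmonic frequencies too. This step's reaction energy: -43.3 kcal/mol in electronic energy, -38.9 kcal/mol with zero-point energy; the correction is +4.4 kcal/mol. Zero-point energy is what vibrations hold even at absolute zero; where two molecules join, part of their translation and rotation turns into new vibrations, which add to the product side's zero-point energy. Across all classes, over 22,029 computed steps in which two molecules become one (none larger than 28 non-hydrogen atoms), the median of the corrections is +4.5 kcal/mol and four in five fall between +3.4 kcal/mol and +5.6 kcal/mol; so a step of no known class is estimated by its electronic reaction energy plus 4.5 kcal/mol, with 1.1 kcal/mol as the margin. That margin comes from the classes counted, most of them cycloadditions, and holds less often outside them. Narrowed to this class (134 counted steps) the median correction is +4.1 kcal/mol and four in five fall between +3.8 kcal/mol and +4.7 kcal/mol; this step lies inside that range. On a further step of the class the estimate of the reaction energy with zero-point energy is its electronic reaction energy plus 4.1 kcal/mol, give or take 0.6 kcal/mol, as far as that range reaches from the median; what the margin covers is the correction's spread, not the error of a reaction energy. The coarser rule, worked on this step, gives -38.8 kcal/mol where the calculation has -38.9 kcal/mol: 0.1 kcal/mol apart, inside the coarser rule's margin of 1.1 kcal/mol. The class's rule on this step: -43.3 kcal/mol plus 4.1 kcal/mol gives -39.2 kcal/mol, 0.3 kcal/mol from the computed -38.9 kcal/mol, inside the class's margin of 0.6 kcal/mol; of the two the rule by the count of molecules lands nearer.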